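The isopropyl member runs as `CC(C)[N+:4](=[CH2:1])[B-:9](F)(F)[CH2:8]/[CH:7]=[CH:5]/C>>CC(C)[N:4]([CH2:1][C@H:5](C)[CH:7]=[CH2:8])[B:9](F)F`, the difluoromethyl member as `C/[CH:5]=[CH:7]/[CH2:8][B-:9](F)(F)[N+:4](C(F)F)=[CH2:1]>>C[C@@H:5]([CH2:1][N:4](C(F)F)[B:9](F)F)[CH:7]=[CH2:8]`. Read from left to right, both reactions drawn here are of one class: each is a transfer of the allyl group from boron to the imine carbon within the adduct of an allylborane with an imine, over a ring of six, giving an aminoborane.

The isopropyl member and the difluoromethyl member share one core. N4 is joined by a double bond to the methylene carbon C1 and by a single bond to B9, and it carries a formal positive charge. B9 carries two fluorine atoms and a formal negative charge. The allyl chain is attached to B9 through the methylene carbon C8; C8 is bonded to C7, C7 is double-bonded to C5, and C5 bears a methyl group. In both members, C5-C1 forms and C8-B9 breaks in the same step. Along the chain, C5-C7 drops to a single bond and C7-C8 rises to a double bond, and N4-C1 drops to a single bond. The one group that differs is the remaining substituent on N4: an isopropyl group in the isopropyl member, a difluoromethyl group in the difluoromethyl member. N4 is an end of neither C5-C1 nor C8-B9; it is bonded directly to C1 and to B9, and the group sits on this ring atom, next to both. Each product is a neutral aminoborane: N4 bears the varied group, B9 with its two fluorines, and C1, and C1 is bonded to C5, which carries a hydrogen, the methyl group and a vinyl group made of C7 and C8.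

The barriers are given at B3LYP-D3(BJ)/def2-SVP, in the gas phase, all of them; either member's barrier starts from the reactant at its lowest located minimum; gaps of 1.0 kcal/mol or less are left uncalled; both kinds of energy rest on the geometries computed at B3LYP-D3(BJ)/def2-SVP, and the harmonic frequencies are computed there too; 298.15 K and 1 atm, ideal gas, are the conditions of the free energies. Each member's transition state is a boat; the chair paths are not compared here. For the isopropyl member the barrier in electronic energy is 14.1 kcal/mol, for the difluoromethyl member it is 4.6 kcal/mol; the difluoromethyl member's is the lower by 9.5 kcal/mol. In free energy the barrier is 15.9 kcal/mol for the isopropyl member and 7.2 kcal/mol for the difluoromethyl member: the difluoromethyl member has the lower barrier, by 8.7 kcal/mol. From electronic energy to free energy the isopropyl member's barrier moves by +1.8 kcal/mol and the difluoromethyl member's by +2.6 kcal/mol: the gap (the difluoromethyl member's barrier less the isopropyl member's) goes from -9.5 kcal/mol to -8.7 kcal/mol and so moves by 0.8 kcal/mol. Taking the counted pairs of the class together, 101 pairs of 97 reactions, barriers move by 1.6 kcal/mol in the median, gaps by 0.3 kcal/mol, each taken without its sign; in eight of ten pairs the gap moves by 0.7 kcal/mol at most; 71 of the pairs have a gap that is called in electronic energy: in free energy the order is kept in 64 of these, turned round in none and too close to call in 7; this pair is among those counted. With a further pair of the class in view, take the gap in electronic energy as the estimate of the gap in free energy, usually to within 0.7 kcal/mol; a barrier by itself moves by 1.6 kcal/mol in the median, at least twice as far as a gap (0.3 kcal/mol); none of these numbers says how accurate the harmonic treatment is. With 0.8 kcal/mol, the move of this pair's gap lies beyond the allowance of 0.7 kcal/mol; the pair's order holds: the difluoromethyl member has the lower barrier in electronic energy and in free energy.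

How often such an estimate holds was counted on some computed cases of the class; for further cases it may hold less often.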